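The forecaster's first thought on seeing the structures was that one molecule would hand two hydrogens across to the other in a single cyclic move. Look at what each molecule carries: partner A is `[H]/N=C\[NH:6][NH2:1]`, which bears N1, H6, N6 and H1, and partner B is `[H]/[N:8]=[CH:7]/N`, which bears C7 and N8. Which bonds have to change? H6 leaves N6 and lands on C7, while H1 leaves N1 and lands on N8. So C7-H6 and N8-H1 form, H6-N6 and H1-N1 break, N6-N1 rises to a double bond and C7-N8 drops to a single bond. Follow the reacting atoms round and you get a ring of six: N6, H6, C7, N8, H1, N1.

How hard should that be? The forecaster argued that the barrier should suffer from two hydrogens moving in one tight ring. It reasoned that carbon would be a poor acceptor of hydrogen. The forecaster thought the polar imine nitrogen would offer some help. The forecaster weighed these points and guessed a single figure for the barrier.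

What about H1 on its way from N1 to N8? The forecaster expected a nearly symmetric arrangement. The breaking H1-N1 bond should be stretched beyond a normal length, and the forming N8-H1 bond should be a little longer than that. And the transition state as a whole? The forecaster concluded that it should sit near the middle of the path.

Now open the calculation. The saddle point has a single imaginary frequency of 1147i cm-1, and the path has a single stage.

Start with H1 and its new neighbour. For the N8 side, compare N8-H1 measuring 1.02 Å at the product end of the path with N8-H1 measuring 1.11 Å at the transition state. The forecast of 1.33 Å for N8-H1 came out 0.22 Å too long.

What about the side H1 is leaving? The path starts from H1-N1 measuring 1.03 Å at the reactant end of the path and reaches H1-N1 measuring 1.59 Å at the transition state. The forecast of 1.22 Å for H1-N1 came out 0.37 Å too short.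

Turn now to the other hydrogen. H6 starts on N6 with H6-N6 measuring 1.02 Å at the reactant end of the path and stands at H6-N6 measuring 1.21 Å at the transition state. On the carbon side the optimised structure has C7-H6 measuring 1.46 Å, and the path ends with C7-H6 measuring 1.11 Å at the product end of the path.

You need one definition here: by bond order is meant the Wiberg bond order in the IAO basis, by charge the IAO charge, at B3LYP-D3(BJ)/def2-SVP. How far has each bond come? Around H1 the saddle point carries a bond order of 0.68 for N8-H1 at the transition state and a bond order of 0.23 for H1-N1. N8-H1 has covered 75% of the way to its product bond order, and H1-N1 has covered 75% of the way to its product bond order. Along the path N8-H1 and H1-N1 change together.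

Around H6 you find a bond order of 0.35 for C7-H6 at the transition state and a bond order of 0.55 for H6-N6. C7-H6 has covered 37% of the way to its product bond order, and H6-N6 has covered 39% of the way to its product bond order.

And the two heavy-atom bonds of the ring? They stand at a bond order of 1.34 for N6-N1 and a bond order of 1.24 for C7-N8.

How do the two transfers relate along the path? Along the path H1-N1 changes before H6-N6, and along the path N8-H1 changes before C7-H6. The four forming and breaking bonds have made 56% of their change in bond order on average at the transition state, and the structure has a synchronicity of 0.78 at the transition state. The blind forecast that the transition state would be central holds: the transition state is central.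

That leaves the energies, and you should know the convention before you read them. The level is ωB97M-V/def2-TZVP//B3LYP-D3(BJ)/def2-SVP in the gas phase and the energies are given in electronic energy, unless something else is named; a barrier is counted from the separated molecules.

What does it cost to bring both molecules into that arrangement? The electronic distortion energy of partner A at B3LYP-D3(BJ)/def2-SVP in the gas phase, 89.9 kcal/mol, is larger than that of partner B, 19.9 kcal/mol. What do the two get back from each other? The answer is an electronic interaction energy of -62.0 kcal/mol between the two distorted partners at the transition state at B3LYP-D3(BJ)/def2-SVP in the gas phase.

And the step from end to end? It comes with a reaction energy in electronic energy between the separate, relaxed molecules of the two sides at ωB97M-V/def2-TZVP//B3LYP-D3(BJ)/def2-SVP in the gas phase that comes to 24.6 kcal/mol.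

Last, how high is the saddle point? With the saddle point and the minima on both sides kept as optimised at B3LYP-D3(BJ)/def2-SVP, the barrier in electronic energy above the separated molecules in the gas phase comes to 47.9 kcal/mol at B3LYP-D3(BJ)/def2-SVP, 58.0 kcal/mol at M06-2X/def2-TZVP and 58.8 kcal/mol at ωB97M-V/def2-TZVP. The blind forecast of 37.0 kcal/mol for the barrier in electronic energy above the separated molecules at ωB97M-V/def2-TZVP//B3LYP-D3(BJ)/def2-SVP in the gas phase came out 21.8 kcal/mol too low.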